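`C/[CH:1]=[C:8](C)\[CH:6]=[CH:4]\O`

Look at the two ends of this chain and you see a hydroxyl group on C4 and a methyl group on C1, while a second methyl group sits on C8, next to C1: `C/[CH:1]=[C:8](C)\[CH:6]=[CH:4]\O>>C[C@H:1]1[C:8](C)=[CH:6][C@H:4]1O`. The steps of one class all share one pattern of changing bonds between the same elements; in this step a carbon-carbon bond forms, a carbon-carbon single bond becomes a double bond and two carbon-carbon double bonds become single bonds; the members are steps that start from one molecule, taken from a public data set and computed anew. In the steps of one class the same bonds change and the same ones share an atom; the members have at most 10 non-hydrogen atoms.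

What is the starting molecule? It is an open chain with two carbon-carbon double bonds, C8-C1 and C4-C6, joined through the single bond C8-C6, a conjugated diene that is also an enol. C4 carries a hydrogen beside its hydroxyl group, C1 carries a hydrogen beside its methyl group, and C6 carries a hydrogen alone. Which bonds must change? C4 and C1 are unbonded in the reactant, and C4-C1 forms. C8-C1 drops to a single bond, C4-C6 drops to a single bond, and C8-C6 rises to a double bond. At the saddle point the reacting atoms make up a ring of four atoms. And what do you get? The product is a cyclobutene, with a new ring of four carbons closed by C4-C1. C4 now bears the hydroxyl group, a hydrogen and two ring neighbours, and C1 bears the methyl group, a hydrogen and two ring neighbours.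

Both barriers are electronic energies in the gas phase, counted from the minimum at the reactant end of the path, on geometries from B3LYP-D3(BJ)/def2-SVP. This step's barrier reads 39.1 kcal/mol at B3LYP/def2-SVP and 38.5 kcal/mol at B3LYP-D3(BJ)/def2-SVP, a move by -0.6 kcal/mol. Of its class 388 steps are computed alike: for them that move has a median of -0.5 kcal/mol, and eight of ten lie between -1.2 kcal/mol and +0.1 kcal/mol: this step lies inside that span. A small median move, -0.5 kcal/mol: the allowance is what to mind; for a next step computed alike expect the barrier at B3LYP-D3(BJ)/def2-SVP within 0.7 kcal/mol of its barrier at B3LYP/def2-SVP plus the class's median: eight of ten or more of the counted steps lay inside. Taken as it is, this step's barrier at B3LYP/def2-SVP misses the one at B3LYP-D3(BJ)/def2-SVP by 0.6 kcal/mol; once the median is added the distance is 0.1 kcal/mol (the sum: 38.6 kcal/mol): within the allowance. This step belongs to the 388 steps counted.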